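`C[C:3](=[O:5])[C:4](C)(C)[O:6]O`

Which bonds among C3, C4, O5 and O6 have to be made and broken in `C[C:3](=[O:5])[C:4](C)(C)[O:6]O>>C[C@:3]1([O:6]O)[O:5][C:4]1(C)C`? In this step two carbon-oxygen bonds form, a carbon-oxygen bond breaks and a carbon-oxygen double bond becomes a single bond; the steps of its class, steps that start from one molecule, taken from two public data sets and computed anew, all share this pattern of bonds between the same elements. For the class it counts which bonds change and which of them share an atom, nothing else in the molecule; no member has more than 10 non-hydrogen atoms.

Start with the reactant, a ketone with a hydroperoxy group on the carbon next to the carbonyl. What is C3? It is the carbonyl carbon: it bears a methyl group and the double bond to O5, and C4 is its neighbour. And C4? It bears two methyl groups and the hydroperoxy group, attached through O6, whose outer oxygen carries the hydrogen. Reactant and product are isomers, both neutral as drawn, and no hydrogen changes its place.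

What happens to the hydroperoxy group? It changes carbon: C4-O6 breaks and C3-O6 forms. What happens to the carbonyl oxygen? C4-O5 forms, and C3-O5 drops to a single bond. And at the saddle point? There the reacting atoms form a ring of four atoms: C3, O5, C4 and O6.

What is new in the product? It is an epoxide, a three-membered ring of C3, O5 and C4. C3 is now a stereocentre, bearing the methyl group and the hydroperoxy group through O6, and C4 bears two methyl groups beside the ring oxygen.

Counted from the minimum at the reactant end of the path: electronic energies, gas phase, geometries from B3LYP-D3(BJ)/def2-SVP throughout. Between M06-2X/def2-TZVP and ωB97M-V/def2-TZVP this step's barrier moves by -3.0 kcal/mol: from 65.0 kcal/mol to 62.0 kcal/mol. That move has a median of -3.0 kcal/mol in its class (72 steps computed alike) and runs from -3.9 kcal/mol to -2.4 kcal/mol in eight of ten: this step lies inside that span. Take the barrier at M06-2X/def2-TZVP of a next step computed alike and add the median of its class; the barrier at ωB97M-V/def2-TZVP should lie within 0.9 kcal/mol of that: in the class itself that held for eight of ten or more of the steps. This step's own barriers, 65.0 kcal/mol at M06-2X/def2-TZVP and 62.0 kcal/mol at ωB97M-V/def2-TZVP, differ by 3.0 kcal/mol; adding the median gives 62.0 kcal/mol and leaves 0.0 kcal/mol: within the allowance. This step belongs to the 72 steps counted.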